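A: Look at the groups on the reacting atoms in `C(C(=O)N1CCC(CO[C:9]([O-:6])=O)CC1)CNC(c1ccc(/C(=N\[H])N)cc1)=O.[CH3:7][Br:4]>>O=C(N1CCC(CC1)CO[C:9]([O:6][CH3:7])=O)CCNC(c1ccc(cc1)/C(N)=N\[H])=O.[Br-:4]`. O6 carries the formal negative charge and sits on C9, which also bears a doubly bonded oxygen and an oxygen linked to a methylene. Beyond that the substrate carries a six-membered ring with one nitrogen, two amide groups and a benzene ring. C7 is a methyl carbon, and it bears Br4.

B: And what changes between the two sides?

A: O6-C7 forms and C7-Br4 breaks. The change drawn is a halide displacement at carbon by an alkyl carbonate anion.

B: What is the barrier? Is it one number, or does it change with the kind of energy and with the zero of the count?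

A: Fix a convention. Numbers mean gas-phase electronic energy, measured from the isolated molecules, save where noted. The origin of geometries and energies is OrbMol v2 (a neural network potential). On that footing the calculation gives the step a 2.2 kcal/mol barrier, in electronic energy, above the isolated molecules. The barrier rests on a single initial conformer.

B: That is the bare electronic number. What comes next, once vibrations enter?

A: Free energy, with soft vibrations handled after Grimme: the entropy of each vibration lies between that of a harmonic oscillator and that of a free rotor, the softer the vibration the closer to the rotor, while zero-point energy and enthalpy stay harmonic. The same saddle point then carries a 14.9 kcal/mol barrier, in free energy (298 K, 1 atm, Grimme's treatment of low modes), above the separate molecules.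

B: How far apart are those two numbers?

A: On the scale of free energy, the barrier from the separate molecules lies 12.7 kcal/mol above its value in electronic energy.

B: And what happens when the zero changes, with the saddle point untouched?

A: The calculation then has a 13.6 kcal/mol barrier, in electronic energy, above the complex of the two partners. Put as a gap between the two zeros, from the two partners' complex the electronic barrier is 11.4 kcal/mol higher than from the separate molecules.

B: And in free energy, from that same zero?

A: There the saddle point stands at a 14.7 kcal/mol barrier, in free energy, above the partners' complex. The potential mimics ωB97M-V in def2-TZVPD.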